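The bonds at stake in `CC(O)[CH:1](N)[C:7]#[N:4]>>CC(O)[CH:1](N)[N+:4]#[C-:7]` are C1-N4, which forms, and C1-C7, which breaks. In this step, as in every member of its class, a carbon-nitrogen bond forms and a carbon-carbon bond breaks; the members are steps that start from one molecule, all from two public data sets and recomputed here. The sorting looks at the changing bonds and at which of them share an atom, at nothing beyond in the molecule; the members hold up to 10 non-hydrogen atoms. The reactant `CC(O)[CH:1](N)[C:7]#[N:4]` is an open-chain nitrile, a chain of four carbon atoms that ends in a cyano group. C1 is the carbon next to that group, and it bears one hydrogen, a primary amino group and the cyano carbon C7. Its fourth neighbour is a carbon with one hydrogen, a hydroxyl group and a methyl group. C7 has two neighbours, C1 and N4, and is joined to N4 by a triple bond. N4 has C7 as its sole neighbour and carries no hydrogen. Neither atom has a formal charge in the reactant. C1 and the carbon with the hydroxyl group each bear four different substituents, and the drawing gives no configuration at either. The product `[C-:7]#[N+:4][CH:1](N)C(C)O` is an isomer of the reactant, an isocyanide. C1 now bears N4 where it bore C7. N4 has two neighbours, C1 and C7, and carries a formal positive charge. C7 is the terminal atom of the chain, bonded to N4 alone, with a formal negative charge. Both barriers are electronic energies in the gas phase, counted from the minimum at the reactant end of the path, on geometries from B3LYP-D3(BJ)/def2-SVP. This step's barrier reads 53.0 kcal/mol at M06-2X/def2-TZVP and 51.5 kcal/mol at ωB97M-V/def2-TZVP, a move by -1.5 kcal/mol. In its class, 297 steps computed alike, the same change comes to -0.6 kcal/mol in the median and to between -1.4 kcal/mol and +2.3 kcal/mol in eight of ten: this step lies under the lower end of that span. The class moves by -0.6 kcal/mol in the median, by less than its allowance; on a single step the median may help or not; what carries over to a next step computed alike is the barrier at M06-2X/def2-TZVP plus the class's median, with an allowance of 2.9 kcal/mol, as an estimate of the barrier at ωB97M-V/def2-TZVP: eight of ten or more of the counted steps lay inside. With nothing added this step's barriers at M06-2X/def2-TZVP and at ωB97M-V/def2-TZVP lie 1.5 kcal/mol apart; adding the median gives 52.4 kcal/mol and leaves 0.9 kcal/mol: within the allowance; that allowance is the span's longer side from the median: a step can lie beyond the end nearer the median and within the allowance. This step is itself among the 297 steps counted.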